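`[H]/N=[C:3]1\OC[C@@:7]12C[NH:9]2`

Three atoms make up the ring in which everything happens at the saddle point: C3, C7 and N9. To see how they get there, start from the drawn reactant, `[H]/N=[C:3]1\OC[C@@:7]12C[NH:9]2`. C7 is a spiro carbon. It belongs to a four-membered ring that also holds the ring oxygen and C3, the carbon bearing the exocyclic imine, and it belongs to an aziridine whose nitrogen is N9. In the product, `[H]/N=[C:3]1\OC[C-:7]2C[NH+:9]12`, C3 has moved from carbon to nitrogen. C3-C7 breaks and C3-N9 forms, so C3 shifts from one atom to its neighbour while the bond between C7 and N9 stays in place. As drawn, N9 then carries a positive formal charge and C7 a negative formal charge. The spiro junction is gone; the two rings now share the edge from C7 to N9.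

The saddle point and the minima on both sides of it were optimised at B3LYP-D3(BJ)/def2-SVP, and every other level is a single point on those geometries. A synthetic chemist reading such a result has plain questions. How high is the barrier for this shift? What does the charged product cost against the neutral reactant? And how much does the answer move when the level of theory changes?

One convention comes ahead of the energies: what follows is electronic energy at B3LYP-D3(BJ)/def2-SVP in the gas phase wherever nothing else is named, with each barrier counted from the minimum at the reactant end of the path. For the climb to the saddle point, the calculation gives that the barrier in electronic energy above the minimum at the reactant end of the path in the gas phase, always with the saddle point and the minima on both sides as optimised at B3LYP-D3(BJ)/def2-SVP, comes to 78.6 kcal/mol at B3LYP-D3(BJ)/def2-SVP, 79.0 kcal/mol at B3LYP/def2-SVP, 78.0 kcal/mol at M06-2X/def2-TZVP and 77.0 kcal/mol at ωB97M-V/def2-TZVP.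

Now the cost of the product. At the geometry's own level the calculation gives a reaction energy of 32.6 kcal/mol in electronic energy between the minima at the two ends of the path at B3LYP-D3(BJ)/def2-SVP in the gas phase. With the dispersion term left off it gives a reaction energy of 33.7 kcal/mol in electronic energy between the minima at the two ends of the path at B3LYP/def2-SVP//B3LYP-D3(BJ)/def2-SVP in the gas phase. The next level gives a reaction energy of 31.7 kcal/mol in electronic energy between the minima at the two ends of the path at M06-2X/def2-TZVP//B3LYP-D3(BJ)/def2-SVP in the gas phase. The fourth level gives a reaction energy of 31.9 kcal/mol in electronic energy between the minima at the two ends of the path at ωB97M-V/def2-TZVP//B3LYP-D3(BJ)/def2-SVP in the gas phase.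

That leaves the shifts of the barrier against the geometry's own level, taken in the same order. According to the calculation, in electronic energy in the gas phase, the change from B3LYP-D3(BJ)/def2-SVP to B3LYP/def2-SVP//B3LYP-D3(BJ)/def2-SVP moves the barrier, counted from the minimum at the reactant end of the path, by 0.3 kcal/mol, which counts as about the same. Next, in electronic energy in the gas phase, the change from B3LYP-D3(BJ)/def2-SVP to M06-2X/def2-TZVP//B3LYP-D3(BJ)/def2-SVP moves the barrier, counted from the minimum at the reactant end of the path, by 0.7 kcal/mol, which counts as about the same. Finally, in electronic energy in the gas phase, the change from B3LYP-D3(BJ)/def2-SVP to ωB97M-V/def2-TZVP//B3LYP-D3(BJ)/def2-SVP lowers the barrier, counted from the minimum at the reactant end of the path, by 1.6 kcal/mol.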